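Four reactions differ in one group on one nitrogen: which quantity changes along with the barrier when that group changes? Start with the methyl member, drawn with its labels: `C[N:8]=[N+:5]=[N-:2].Fc1cccc([C:3]#[CH:1])c1>>C[n:8]1[n:5][n:2][cH:1][c:3]1-c1cccc(F)c1`. On one side stands an azide, `CN=[N+]=[N-]`, and beside it a terminal alkyne that carries a ring with fluorine on it, `C#Cc1cccc(F)c1`.

What has to happen? Read the drawing. Two bonds form, N8-C3 and N2-C1. N8, the nitrogen that carries the group, joins C3, the alkyne carbon that holds the aryl ring. N2, the terminal nitrogen, joins C1, the alkyne carbon that holds the hydrogen. The product, `C[n:8]1[n:5][n:2][cH:1][c:3]1-c1cccc(F)c1`, has a ring of five atoms: N8, N5, N2, C1 and C3.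

The same two bonds form in all four members, and the alkyne is the same throughout. Only the azide changes: beside the methyl member you have the allyl member, `C=CCN=[N+]=[N-]`, the vinyl member, `C=CN=[N+]=[N-]`, and the methoxymethyl member, `COCN=[N+]=[N-]`.

Where does the change sit? Directly on N8, one of the atoms that takes up a new bond. The atom bonded to N8 is a carbon in every member. In the methyl, allyl and methoxymethyl members that carbon carries single bonds alone; in the allyl member its neighbour is a carbon of a double bond, and in the methoxymethyl member its neighbour is an oxygen. In the vinyl member the carbon on N8 is itself part of a double bond. As drawn, that puts three members in one group and the vinyl member by itself.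

How high is the barrier, then? Here the level is ωB97M-V/def2-TZVP//B3LYP-D3(BJ)/def2-SVP in the gas phase, energies are told in electronic energy and a barrier is measured from the separated molecules, save where something else is named. Set the methyl and allyl members side by side, and in the calculation the barrier in electronic energy above the separated molecules at ωB97M-V/def2-TZVP//B3LYP-D3(BJ)/def2-SVP in the gas phase for the methyl member, 18.8 kcal/mol, and that for the allyl member, 18.1 kcal/mol, are about the same. Now put the other two members next to each other: in the calculation, the barrier in electronic energy above the separated molecules at ωB97M-V/def2-TZVP//B3LYP-D3(BJ)/def2-SVP in the gas phase for the methoxymethyl member, 17.7 kcal/mol, is lower than that for the vinyl member, 19.9 kcal/mol. Over all four you have a range of 2.2 kcal/mol between the lowest and the highest value of the barrier in electronic energy above the separated molecules at ωB97M-V/def2-TZVP//B3LYP-D3(BJ)/def2-SVP in the gas phase in the series.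

Which quantity goes with these barriers? Try the reaction energy. In rising order of the reaction energy in electronic energy between the separate, relaxed molecules of the two sides at ωB97M-V/def2-TZVP//B3LYP-D3(BJ)/def2-SVP in the gas phase: the allyl member, -75.1 kcal/mol, and the methoxymethyl member, -74.9 kcal/mol, and the methyl member, -74.5 kcal/mol, about the same; the vinyl member, -70.8 kcal/mol.

Now look at the transition state itself. For what comes next, the charges are IAO charges and the bond orders are of Wiberg's kind, in the IAO basis, at B3LYP-D3(BJ)/def2-SVP. How far have the two new bonds come? The transition state is early in all four members. Take one member as a sample: on average the two forming bonds stand at 22% of their change in bond order at the transition state of the methyl member.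

Which of the two new bonds is the shorter at the saddle point? In the calculation, N2-C1 at the transition state of the methyl member, 2.13 Å, is shorter than N8-C3, 2.24 Å, and N8-C3 at the transition state of the allyl member, 2.22 Å, is longer than N2-C1, 2.13 Å. For the remaining two, N8-C3 at the transition state of the methoxymethyl member, 2.24 Å, is longer than N2-C1, 2.12 Å, and N2-C1 at the transition state of the vinyl member, 2.10 Å, is shorter than N8-C3, 2.27 Å.

How evenly do the two bonds change? You find a synchronicity of 0.92 at the transition state of the methyl member and a synchronicity of 0.91 at the transition state of the allyl member. Beside these stand a synchronicity of 0.91 at the transition state of the methoxymethyl member and a synchronicity of 0.87 at the transition state of the vinyl member.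

Now the charge on N8, the atom that carries the group. You read -0.20 e on N8 at the transition state of the methyl member and -0.21 e on N8 at the transition state of the allyl member. Beside them stand -0.18 e on N8 at the transition state of the vinyl member and -0.24 e on N8 at the transition state of the methoxymethyl member. Does the charge on N8 at the transition state go along with the barrier?

Among the four members, in every pair that differs in both, the lower barrier in electronic energy above the separated molecules at ωB97M-V/def2-TZVP//B3LYP-D3(BJ)/def2-SVP in the gas phase goes with the more negative charge on N8 at the transition state; in one further pair the barrier differs though that charge does not.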